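`Cl[C:7]([CH:5]=[CH2:1])=[CH2:3].COC(=O)[C:6](SC)=[CH2:4]>>COC(=O)[C@@:6]1(SC)[CH2:3][C:7](Cl)=[CH:5][CH2:1][CH2:4]1`

`Cl[C:7]([CH:5]=[CH2:1])=[CH2:3].COC(=O)[C:6](F)=[CH2:4]>>COC(=O)[C@:6]1(F)[CH2:3][C:7](Cl)=[CH:5][CH2:1][CH2:4]1`

The two reactions shown share their class: either one, taken from left to right as drawn, is a Diels-Alder reaction.

One group is changed and nothing else: C6 carries a methylthio group in the methylthio member and a fluoro group in the fluoro member. Left-hand side, both members: two separate molecules. The first is the same in both, a chain of C3, C7, C5 and C1 with double bonds at C7-C3 and C1-C5 and a chlorine on C7. The second is an alkene with its double bond at C4-C6: C4 is a methylene end, and C6 bears the methyl ester group plus the changed group. Right-hand side, both members: one molecule with a six-membered ring, running C1, C4, C6, C3, C7, C5. Two bonds form and close that ring: C1-C4 and C3-C6. C1-C5, C7-C3 and C4-C6 each drop to a single bond, and C5-C7 rises to a double bond. Now the changed group. On the left-hand side it sits directly on C6, one end of the double bond C4-C6. On the right-hand side it sits on C6 again, which is now a ring carbon joined to C3 and C4, so the group is on an atom whose bonds change, on both sides of the drawing.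

What is compared throughout is the electronic reaction energy in the gas phase; either member's reaction energy is a difference between the separate, relaxed molecules of the two sides: right-hand side less left-hand side; lower means further towards the negative; at 1.0 kcal/mol or less apart, two reaction energies are too close to call; structures are not part of the comparison: reactants and products are those optimised at B3LYP-D3(BJ)/def2-SVP for both levels.

The reaction energies at M06-2X/def2-TZVP are -47.1 kcal/mol (the methylthio member) and -48.3 kcal/mol (the fluoro member); the fluoro member's reaction energy is the lower of the two, by 1.2 kcal/mol.

For the reaction energy at ωB97M-V/def2-TZVP the calculation returns -49.6 kcal/mol for the methylthio member and -50.3 kcal/mol for the fluoro member, 0.7 kcal/mol from each other: no lower member is named.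

The difference, the fluoro member's reaction energy less the methylthio member's, is what a formal exchange would cost or give: the fluoro member's reaction forwards together with the methylthio member's backwards.

From M06-2X/def2-TZVP to ωB97M-V/def2-TZVP, -2.5 kcal/mol is the shift of the methylthio member's reaction energy and -2.0 kcal/mol that of the fluoro member's; the difference was -1.2 kcal/mol and becomes -0.7 kcal/mol: a change of 0.5 kcal/mol.

From 3,823 reactions of this class 3,579 pairs were formed and counted: a reaction energy shifts by 2.6 kcal/mol in the median, a difference by 0.2 kcal/mol (sizes only); eight in ten differences change by 0.4 kcal/mol at most; of 2,149 pairs with a lower member at M06-2X/def2-TZVP, that member is still the lower at ωB97M-V/def2-TZVP in 2,058, the other one in none, and the call is too close in 91; this pair is part of that count.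

If the pair is a new one of this class, no correction is applied: the difference at M06-2X/def2-TZVP is taken over at ωB97M-V/def2-TZVP, and eight times out of ten that misses by 0.4 kcal/mol or less; of the 2,149 ranked pairs the ranking survives in 2,058; the 0.2 kcal/mol of a difference compares with 2.6 kcal/mol for a reaction energy on its own: at least double; agreement between the two settings is counted; the accuracy of either level is a separate matter.

The rule, applied to this pair, misses by 0.5 kcal/mol, outside the 0.4 kcal/mol allowed; and a ranking is possible at M06-2X/def2-TZVP (the fluoro member lower) but not at ωB97M-V/def2-TZVP.

How often such an estimate holds was counted on some computed cases of the class; for further cases it may hold less often.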